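Question: how high is the barrier of the step below, and which numbers can stand for that barrier?

The step is drawn as `CCC[C:7]([C-:4](C#N)[N+:6](C(C)C)=[CH2:2])=[O:1]>>CCC[C:7]1=[C:4](C#N)[N:6](C(C)C)[CH2:2][O:1]1`. C7 carries the propyl chain and the carbonyl oxygen O1. C4, next to it, carries the cyano group and a formal negative charge. N6 carries the isopropyl group and a formal positive charge, and it is doubly bonded to the methylene carbon C2. The drawn product holds a five-membered ring. C2-O1 forms, C7-O1 drops to a single bond, C4-C7 rises to a double bond and N6-C2 drops to a single bond. As drawn, from left to right, this step is a ring closure of an acyl azomethine ylide to a 4-oxazoline.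

How high is the barrier, from which starting point is it counted, and how far does the number move with level and medium? The level is ωB97M-V/def2-TZVP//B3LYP-D3(BJ)/def2-SVP in the gas phase, the energies are given in electronic energy and a barrier is counted from the reactant at its lowest located minimum, unless something else is named. For this step the calculation finds a 5.4 kcal/mol barrier at ωB97M-V/def2-TZVP//B3LYP-D3(BJ)/def2-SVP in the gas phase, in electronic energy, above the reactant at its lowest located minimum.

The minimum at the reactant end of the path is a starting point of its own. Counted from it, the step has a 4.6 kcal/mol barrier at ωB97M-V/def2-TZVP//B3LYP-D3(BJ)/def2-SVP in the gas phase, in electronic energy, above the minimum at the reactant end of the path.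

What do other levels give on the same geometries? One set of structures, the saddle point and the minima on both sides as optimised at B3LYP-D3(BJ)/def2-SVP, gives a barrier in electronic energy above the reactant at its lowest located minimum in the gas phase of 7.1 kcal/mol at B3LYP-D3(BJ)/def2-SVP, 7.7 kcal/mol at M06-2X/6-31G(d), 6.2 kcal/mol at PBE0-D3(BJ)/def2-SVP, 6.3 kcal/mol at ωB97X-D/def2-TZVP and 5.4 kcal/mol at ωB97M-V/def2-TZVP. Each shift that comes next is taken against the level of the geometry. To begin with, in electronic energy in the gas phase, the change from B3LYP-D3(BJ)/def2-SVP to M06-2X/6-31G(d)//B3LYP-D3(BJ)/def2-SVP moves the barrier, counted from the reactant at its lowest located minimum, by 0.6 kcal/mol: the two values count as about the same. Next, in electronic energy in the gas phase, the change from B3LYP-D3(BJ)/def2-SVP to PBE0-D3(BJ)/def2-SVP//B3LYP-D3(BJ)/def2-SVP moves the barrier, counted from the reactant at its lowest located minimum, by 0.9 kcal/mol: the two values count as about the same. Then, in electronic energy in the gas phase, the change from B3LYP-D3(BJ)/def2-SVP to ωB97X-D/def2-TZVP//B3LYP-D3(BJ)/def2-SVP moves the barrier, counted from the reactant at its lowest located minimum, by 0.8 kcal/mol: the two values count as about the same.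

The continuum media come last. Acetonitrile is the first of them, in two models. With the first model, the barrier, counted from the reactant at its lowest located minimum, moves by 0.4 kcal/mol on the way from the gas phase into a conductor-like polarizable continuum model of acetonitrile, at B3LYP-D3(BJ)/def2-SVP, in electronic energy: the two values count as about the same. With the second, the barrier, counted from the reactant at its lowest located minimum, moves by 0.1 kcal/mol on the way from the gas phase into the SMD (solvation model based on density) continuum model of acetonitrile, at B3LYP-D3(BJ)/def2-SVP, in electronic energy: the two values count as about the same. Toluene is the other medium, also in two models. Here, the barrier, counted from the reactant at its lowest located minimum, moves by 0.2 kcal/mol on the way from the gas phase into a conductor-like polarizable continuum model of toluene, at B3LYP-D3(BJ)/def2-SVP, in electronic energy: the two values count as about the same. Then, the barrier, counted from the reactant at its lowest located minimum, moves by 0.0 kcal/mol on the way from the gas phase into the SMD (solvation model based on density) continuum model of toluene, at B3LYP-D3(BJ)/def2-SVP, in electronic energy: the two values count as about the same.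

Where does the step lead? The step has a -4.8 kcal/mol reaction energy at B3LYP-D3(BJ)/def2-SVP in the gas phase, in electronic energy, between the minima at the two ends of the path. It also has a -11.4 kcal/mol reaction energy at ωB97M-V/def2-TZVP//B3LYP-D3(BJ)/def2-SVP in the gas phase, in electronic energy, between the minima at the two ends of the path.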